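I start from the drawing. The reactant is `C[C@@]1(C=O)CN1`, and with its labels it reads `C[C@]1(C=O)[NH:3][CH2:1]1`. I see a ring of three atoms: a quaternary carbon, the nitrogen N3 and the carbon C1. The quaternary carbon carries a methyl group and an aldehyde group. N3 carries one hydrogen of its own. C1 carries H1.

Now the product, `C[C@]1(C=O)[NH2+:3][CH-:1]1`. The small ring is still there, and so are the methyl group and the aldehyde group. What has moved is H1. It sat on C1 and now it sits on N3. N3 bears two hydrogens and a formal positive charge. C1 bears a formal negative charge. The two charges stand on neighbouring ring atoms.

I commit to the bond list. C1-H1 breaks. N3-H1 forms. Nothing else in the drawing changes.

C1 and N3 are bonded to one another, so H1 hops between neighbours. At the transition state the reacting atoms C1, N3 and H1 form a ring of three atoms.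

How high is the climb? An energy needs its convention, so I fix that now: what follows is electronic energy at ωB97M-V/def2-TZVP on geometries from B3LYP-D3(BJ)/def2-SVP in the gas phase wherever nothing else is named, with each barrier counted from the minimum at the reactant end of the path. For this hydrogen shift the calculation finds a barrier of 67.2 kcal/mol in electronic energy above the minimum at the reactant end of the path at ωB97M-V/def2-TZVP//B3LYP-D3(BJ)/def2-SVP in the gas phase. And where does the path end? The product side comes with a reaction energy of 49.0 kcal/mol in electronic energy between the minima at the two ends of the path at ωB97M-V/def2-TZVP//B3LYP-D3(BJ)/def2-SVP in the gas phase. As for the place of the saddle point on the path, this is a central transition state.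

Now I step back. What could I have said about this barrier from related reactions alone? I need to know which reactions count as related.

What makes these reactions one class: N3-H1 forms, and C1-H1 breaks; one reactant molecule; the data set of Grambow, Pattanaik and Green, computed anew at B3LYP-D3(BJ)/def2-SVP. Nothing else is shared by rule. The numbers of the class are counted over 52 of the reactions of this class from the data set of Grambow, Pattanaik and Green that we have computed anew, drawn by lot, each with a path of our own that joins its two ends.

The anchor is a median barrier of the class of 75.6 kcal/mol in electronic energy above the minimum at the reactant end of the path. Toward the bottom of the spread stands a 10th-percentile barrier of the class of 66.1 kcal/mol. The end points of these paths give a median reaction energy of the class of 49.7 kcal/mol in electronic energy.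

How does the card do on my case? Here the class card's estimate of 75.7 kcal/mol for the barrier in electronic energy above the minimum at the reactant end of the path at ωB97M-V/def2-TZVP//B3LYP-D3(BJ)/def2-SVP in the gas phase, made without this reaction, came out 8.5 kcal/mol too high. How well does the card do over its own set? That count gives a mean absolute error of 7.1 kcal/mol for the card's own estimate of the barrier in electronic energy (the median of the other members), each member left out in turn.

The lengths remain. I take the new bond to nitrogen. Over the set I find a median N3-H1 length of 1.18 Å at the transition states of the class, with a 90th-percentile N3-H1 length of 1.27 Å. For my case, the class card's estimate of 1.19 Å for N3-H1 at the transition state, made without this reaction, came out 0.01 Å too long. Then the bond to carbon. The set has a median C1-H1 length of 1.39 Å at the transition states of the class. For my case, the class card's estimate of 1.39 Å for C1-H1 at the transition state, made without this reaction, came out 0.01 Å too long. The optimised saddle point of this reaction itself has 1.18 Å for N3-H1 and 1.38 Å for C1-H1 at the transition state.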